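The bonds to make and break come straight off the drawing, `C/[C:5]([CH3:6])=[CH:3]/[CH:1]=[N:2]/c1ccc([N+](=O)[O-])cc1>>C[C:5](=[CH2:6])/[CH:3]=[CH:1]\[NH:2]c1ccc([N+](=O)[O-])cc1`: H6-N2 forms and H6-C6 breaks, with H6 going from carbon C6 to nitrogen N2. The reactant is an open-chain imine. N2 is double-bonded to C1 and carries a para-nitrophenyl ring, so the aryl ring sits directly on the atom that receives the hydrogen. C1 bears one hydrogen and is joined to C3. C3 also bears one hydrogen and is double-bonded to C5. C5 bears two methyl groups. One of them is C6, the carbon that gives up H6, and it stands cis to C1 across the C5-C3 double bond; the other methyl is unlabelled and stands trans to C1. The chain from C6 to N2 runs through C5, C3 and C1, five heavy atoms counting both ends. Along that chain the double bonds shift: C6-C5 rises to a double bond, C5-C3 drops to a single bond, C3-C1 rises to a double bond and C1-N2 drops to a single bond. New in the product: N2 bears the former H6 beside the aryl ring and C1, C6 is a methylene end on C5, and C5 and N2 stand cis across the C3-C1 double bond.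

We have computed 38 reactions of this reaction's class ourselves and counted them into a card (the numbers of one class's reactions, counted together); as drawn, each of them is a [1,5] sigmatropic shift of hydrogen from a methyl group, cis to the imine carbon and facing the lone pair of nitrogen, to the nitrogen of a 1-azadiene, giving a dienamine; these reactions all start from an aldimine of 3-methylbut-2-enal with a carbon group on nitrogen or an N-methyl aldimine of a 2-substituted 3-methylbut-2-enal. A barrier counts from the minimum at the reactant end of the path; all energies are electronic, at ωB97M-V/def2-TZVP//B3LYP-D3(BJ)/def2-SVP in the gas phase. Eight of ten barriers of the card lie between 28.1 kcal/mol and 29.5 kcal/mol; the median is 28.9 kcal/mol. The card's test on itself: each member is left out in turn and given the median of the others; the mean absolute error is 0.5 kcal/mol, and 100% of the estimates lie within two kcal/mol. The card's estimate for this reaction, made without it, comes to 29.0 kcal/mol. 28.8 kcal/mol is the barrier from this reaction's own calculation. Against the card's middle eight tenths this barrier lies inside the span. The estimate is 0.2 kcal/mol too high; this miss is smaller than the card's mean error, 0.5 kcal/mol. At the saddle point, for H6-N2 the card's middle eight tenths run from 1.31 Å to 1.33 Å, the card's estimate is 1.32 Å, the calculated length 1.33 Å; for H6-C6 the card's middle eight tenths run from 1.39 Å to 1.41 Å, the card's estimate is 1.40 Å, the calculated length 1.39 Å.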